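A: The step is `O=C(/[CH:9]=[CH:8]/c1ccc(cc1)Cl)c1cc(c(Cl)[nH]1)Cl.[cH:4]1[cH:5][cH:2][cH:1]o1>>[CH:5]1=[CH:2][C@H:1]2[C@@H:8](c3ccc(Cl)cc3)[C@@H:9]([C@@H:4]1O2)C(=O)c1cc(c(Cl)[nH]1)Cl`. The forecaster reasoned that the furan should be a poor diene because the step sacrifices its aromatic stabilisation.

B: What did it have to go on?

A: The forecaster had the drawings, the bonds that change, the method and what was asked, but no number.

B: Then read me the drawing.

A: The substrate is a ketone with a dichloropyrrole ring on one side of the carbonyl and an alkene on the other. C9 carries the carbonyl group, and C8 carries the chlorophenyl ring. In the drawn product C8-C1 and C9-C4 are new bonds, the ring oxygen bridges C1 and C4, and C2-C5 is a double bond, while C9-C8, C1-C2 and C5-C4 have become single bonds.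

B: What did the forecaster make of the alkene?

A: The forecaster argued that the acyl group should polarise the alkene and make C8 the electrophilic end. It reasoned that the nucleophilic carbon C1 should attack C8. It expected a short C8-C1 bond and a clearly longer C9-C4 bond at the saddle point.

B: Did the chlorophenyl ring enter into it?

A: The forecaster thought that the conjugation of that ring would be partly lost at the transition state, and that this should raise the barrier.

B: And what pulled the other way?

A: The forecaster reasoned that activation by the ketone should help. It also judged that dispersion contact between the furan and the large substrate would lower the apparent barrier in the gas phase. The forecaster concluded with a figure for the barrier by weighing these against the losses.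

B: So what is the step, as drawn?

A: In kind, the step is a Diels-Alder reaction.

B: Where do the numbers come from?

A: OrbMol v2 (a neural network potential) gave energies and geometries. The potential aims to copy ωB97M-V with def2-TZVPD. A small network trained on like steps at the potential's target DFT level corrected geometries and energies alike. The scale is gas-phase electronic energy, from the separate molecules.

B: How do the two sides compare?

A: This step has an energy of reaction of -9.2 kcal/mol between the separated, relaxed molecules of the two sides.

B: And how high is the climb?

A: The calculation arrives at a 19.2 kcal/mol barrier. The blind forecast of 20.0 kcal/mol for the barrier proved 0.8 kcal/mol too high. The path was followed from a single starting conformer.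

B: What do the bonds look like at the saddle point?

A: GFN2-xTB gave both the charges and the Wiberg bond orders. The alkene unit shows a bond order of 1.37 for C9-C8 at the transition state. The furan ring carries a bond order of 1.27 for C1-C2, a bond order of 1.56 for C2-C5 and a bond order of 1.31 for C5-C4.

B: And the two new bonds?

A: They stand at a bond order of 0.42 for C8-C1 and a bond order of 0.30 for C9-C4.

B: Which way does charge go?

A: The substrate has taken up electron density at the saddle point, and the furan has given up electron density at the saddle point.

B: What do the new bonds measure in the product?

A: The product structure has C8-C1 measuring 1.57 Å at the product end of the path and C9-C4 measuring 1.57 Å in the path's last minimum.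

B: Now the lengths at the saddle point, with C8-C1 to begin.

A: The computed saddle point has a C8-C1 distance of 2.01 Å in the transition state. The guess of 2.04 Å for C8-C1 ended up 0.03 Å too long.

B: And C9-C4?

A: The same structure shows C9-C4 of length 2.21 Å at the transition state. The guess of 2.48 Å for C9-C4 was 0.27 Å too long. The carbonyl group on the alkene lies away from the diene (exo), and the other approach is not told here.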